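How high is the barrier for the step `C1CC1[NH+:9](C1CC1)[BH3-:7].O=[C:8]=[O:2]>>C1CC1[N:9](C1CC1)[BH2:7].O=[CH:8][OH:2]`, and what does its transition state look like?

Seeing the structures the forecaster thought that H7 would be hydridic because B7 bears a formal negative charge beside a positive N9. It reasoned that H9 would be acidic for the same reason.

As drawn, from left to right, this step is a transfer of two hydrogens from an amine borane to carbon dioxide. Partner A is `[BH3-:7][NH+:9](C1CC1)C1CC1`, which bears H9, H7, B7 and N9, and partner B is `O=[C:8]=[O:2]`, which bears O2 and C8. In partner A, N9 carries two cyclopropyl groups, H9 and B7, and B7 carries H7 and two other hydrogens. In partner B, C8 stands between two oxygens, and one of them is O2. Reading across the arrow, H7 moves from B7 to C8, and H9 moves from N9 to O2. H9-O2 and H7-C8 form; H9-N9 and B7-H7 break. N9 and B7 stay bonded, and both cyclopropyl rings stay as drawn.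

The forecaster pictured partner B as a linear and weakly polarised acceptor that would have to bend before C8 could take the hydride. The forecaster expected that bending to cost energy. It reasoned that the hydride transfer to a reluctant acceptor would dominate the cost of the barrier. The forecaster thought that the transfer of H9 would assist by polarising the carbonyl. At the transition state B7-H7 should be stretched clearly beyond its equilibrium length. H9-O2 should still be forming and long. The forecaster reasoned that both transfers would be similarly far on. It assumed that the products would lie moderately below the complex. It concluded that the transition state would be central.

Now to the calculation, and to the geometry of the saddle point. The optimised structure has a single imaginary frequency of 1078i cm-1. Take the bond that gives up H7. The path takes this bond from B7-H7 at 1.22 Å at the reactant end of the path to B7-H7 at 1.56 Å at the transition state. The forecast of 1.40 Å for B7-H7 came out 0.16 Å too short.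

Next comes the oxygen that receives H9. The path ends with H9-O2 at 0.98 Å at the product end of the path and passes through H9-O2 at 1.26 Å at the transition state. The forecast of 1.35 Å for H9-O2 came out 0.09 Å too long, which counts as a hit.

The remaining two bonds complete the geometry. The nitrogen side shows H9-N9 at 1.02 Å at the reactant end of the path and then H9-N9 at 1.24 Å at the transition state. The carbon side has H7-C8 at 1.23 Å on the way to H7-C8 at 1.12 Å at the product end of the path.

From here on, the bond orders are of Wiberg's kind, in the IAO basis and the charges are IAO charges, at B3LYP-D3(BJ)/def2-SVP. What do the electrons do at this geometry? The bond order of H7-C8 at the transition state, 0.62, is larger than that of H9-O2, 0.39. The bond order of B7-H7 at the transition state, 0.30, is smaller than that of H9-N9, 0.47. Beside these stand a C8-O2 bond order of 1.36 at the transition state and a B7-N9 bond order of 0.95. The charges go from a charge of -0.36 e on B7 at the reactant end of the path to a charge of -0.07 e on B7 at the transition state. The atom that receives H7 shows a charge of 0.70 e on C8 at the reactant end of the path and then a charge of 0.49 e on C8 at the transition state.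

How far has each bond come? H7-C8 stands at 69% of its change in bond order, and B7-H7 stands at 69% of its change in bond order. On the other hydrogen, H9-O2 stands at 48% of its change in bond order, and H9-N9 stands at 47% of its change in bond order. The transfer of H7 is thus further on than that of H9, whereas the forecaster had expected both to be similarly far on. Along the path H9-O2 and H9-N9 change together, and along the path the bonds change in one stage. The motion at the saddle point has its own division. Of the stretching of the four forming and breaking bonds in the imaginary mode, H9-O2 makes up 46%. Of the stretching of the four forming and breaking bonds in the imaginary mode, H9-N9 makes up 45%. The same structure has a synchronicity of 0.88 at the transition state. The four forming and breaking bonds have made 58% of their change in bond order on average at the transition state. The blind forecast that the transition state would be central holds: the saddle point is central.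

The energies remain, and energies are given in electronic energy at ωB97M-V/def2-TZVP//B3LYP-D3(BJ)/def2-SVP in the gas phase, unless something else is named, and a barrier is counted from the complex of the two partners. Which frontier pair lies closer? The gap from the HOMO of partner A to the LUMO of partner B at B3LYP-D3(BJ)/def2-SVP, 8.0 eV, is smaller than the gap from the HOMO of partner B to the LUMO of partner A at B3LYP-D3(BJ)/def2-SVP, 10.8 eV. What does each partner pay to reach the geometry of the saddle point? The electronic distortion energy of partner A at B3LYP-D3(BJ)/def2-SVP in the gas phase, 44.2 kcal/mol, is larger than that of partner B, 42.4 kcal/mol. Against this cost stands an electronic interaction energy of -74.1 kcal/mol between the two distorted partners at the transition state at B3LYP-D3(BJ)/def2-SVP in the gas phase. The step as drawn carries a 4.4 kcal/mol reaction energy in electronic energy between the minima at the two ends of the path at ωB97M-V/def2-TZVP//B3LYP-D3(BJ)/def2-SVP in the gas phase.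

How high is the climb? Counted from the separated molecules, the calculation gives a barrier of 12.6 kcal/mol in electronic energy above the separated molecules at B3LYP-D3(BJ)/def2-SVP in the gas phase. The climb that the question asks about comes out as a barrier of 26.5 kcal/mol in electronic energy above the complex of the two partners at ωB97M-V/def2-TZVP//B3LYP-D3(BJ)/def2-SVP in the gas phase. The blind forecast of 27.0 kcal/mol for the barrier in electronic energy above the complex of the two partners at ωB97M-V/def2-TZVP//B3LYP-D3(BJ)/def2-SVP in the gas phase came out 0.5 kcal/mol too high, which counts as a hit.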